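What can the drawing vouch for before anything is computed? The starting molecule `CC(C)[N:2]1[C:5](=O)[CH2:7][C:1]1(C)C` holds a four-membered ring. N2 carries an isopropyl group, C5 bears the carbonyl oxygen, C7 is a methylene carbon with two hydrogens, and C1 carries two methyl groups. The complete step as drawn is `CC(C)[N:2]1[C:5](=O)[CH2:7][C:1]1(C)C>>CC(C)[N:2]=[C:5]=O.C[C:1](C)=[CH2:7]`.

The step drawn here, read from left to right, is a [2+2] cycloreversion of a beta-lactam to an alkene and an isocyanate.

What has to change? Two bonds must break, C7-C5 and C1-N2. C7-C1 rises to a double bond in the alkene `C=C(C)C`, and N2-C5 rises to a double bond in the isocyanate `CC(C)N=C=O`. The drawing stops there and leaves the real questions open. Do the two breaking bonds go in one stage, or does one go completely and leave an intermediate? If they go in one stage, which of them has come further at the transition state? And how much does the passage cost?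

Start with lengths, the plainest measure. The optimised reactant has C7-C5 at 1.54 Å at the reactant end of the path and C1-N2 at 1.48 Å. The saddle point shows C7-C5 at 1.85 Å and C1-N2 at 2.36 Å at the transition state.

A length alone does not say how much of a bond remains, and for that a bond order is needed. By bond order is meant the Wiberg bond order in the IAO basis, by charge the IAO charge, at B3LYP-D3(BJ)/def2-SVP. The transition state carries a bond order of 0.51 for C7-C5 at the transition state and a bond order of 0.12 for C1-N2. How do those values stand against the full change of each bond? C7-C5 has made 46% of its change in bond order, while C1-N2 has made 87% of its change in bond order. Along the path C7-C5 lags behind C1-N2.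

What of the two bonds that end as double bonds? The same structure has a bond order of 1.35 for C7-C1 at the transition state and a bond order of 1.58 for N2-C5.

Does one atom take up charge as C1-N2 parts? N2 carries a charge of -0.21 e on N2 at the reactant end of the path and a charge of -0.47 e on N2 at the transition state. C1 carries a charge of 0.16 e on C1 at the reactant end of the path and a charge of 0.24 e on C1 at the transition state.

Where, then, does this structure lie between reactant and products, and what of the intermediate? The saddle point is late, and along the path the bonds change in one stage.

That leaves the cost, and an energy means nothing until its terms are clear. Unless something else is named, an energy here is a free energy (harmonic, 1 M) at ωB97X-D/def2-TZVP on geometries from B3LYP-D3(BJ)/def2-SVP in the gas phase and a barrier is counted from the minimum at the reactant end of the path. How high is the passage? The calculation arrives at a 51.5 kcal/mol barrier in free energy (harmonic, 1 M) above the minimum at the reactant end of the path at ωB97X-D/def2-TZVP//B3LYP-D3(BJ)/def2-SVP in the gas phase. And where does the step end? It ends with an 8.4 kcal/mol reaction energy in free energy (harmonic, 1 M) between the minima at the two ends of the path at ωB97X-D/def2-TZVP//B3LYP-D3(BJ)/def2-SVP in the gas phase.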